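`CC(C)(C)[N:3]=[N+:5]=[N-:8].C[C:1]#[C:7]Br`

Which bonds have to be made here, and between which labelled atoms? Find N3, N8, C1 and C7 in this reaction: `CC(C)(C)[N:3]=[N+:5]=[N-:8].C[C:1]#[C:7]Br>>CC(C)(C)[n:3]1[n:5][n:8][c:1](C)[c:7]1Br`. The step drawn here, read from left to right, is a 1,3-dipolar cycloaddition of an azide to an alkyne.

Take the azide on the left, `CC(C)(C)[N:3]=[N+:5]=[N-:8]`. You have a chain of three nitrogens, N3, N5 and N8, with a tert-butyl group on N3. N5 carries the formal positive charge and N8 the formal negative charge. Both N3-N5 and N5-N8 are drawn as double bonds. Now the alkyne, `C[C:1]#[C:7]Br`, which is bromopropyne. Its two reacting carbons are C1 and C7, joined by a triple bond. What sits on them? C1 bears a methyl group and C7 bears a bromine atom.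

Which end meets which? N3 pairs with C7, and N8 pairs with C1. Two bonds form: N3-C7 and N8-C1. Does any bond come apart? No: N3-N5, N5-N8 and C7-C1 all stay in place, each with its order reduced. At the saddle point the reacting atoms form a ring of five atoms.

What is new in the product, `C[c:1]1[n:8][n:5][n:3](C(C)(C)C)[c:7]1Br`? It has a triazole ring of five atoms, closed by N3-C7 and N8-C1. Follow it round from N3 through N5, N8, C1 and C7 and back to N3. N3 now bears the tert-butyl group and a bond to C7, which keeps the bromine, while C1 keeps the methyl group. N5 and N8 carry no substituent and no formal charge.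

Both barriers are electronic energies in the gas phase, counted from the separated molecules, on geometries from B3LYP-D3(BJ)/def2-SVP. From B3LYP-D3(BJ)/def2-SVP to ωB97M-V/def2-TZVP this step's barrier goes from 16.3 kcal/mol to 22.1 kcal/mol: by +5.8 kcal/mol. Among the 131 steps of its class computed alike the median move is +5.8 kcal/mol; between +5.1 kcal/mol and +6.7 kcal/mol lie eight of ten: this step lies inside that span. The barrier at B3LYP-D3(BJ)/def2-SVP with the class's median added came within 0.9 kcal/mol of the barrier at ωB97M-V/def2-TZVP in eight of ten or more of these steps: allow for as much on a next step of the class. For this step the sum is 22.1 kcal/mol and the barrier at ωB97M-V/def2-TZVP 22.1 kcal/mol: 0.0 kcal/mol apart, within the allowance; with nothing added the two barriers lie 5.8 kcal/mol apart; this step is one of the 131 steps counted.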